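`N#CC[C:5]#[N+:10][CH-:9][C:6]1=[C:2]([CH3:4])CCCC1`

A: Take H4-C4 and H4-C5, the two bonds at stake in `N#CC[C:5]#[N+:10][CH-:9][C:6]1=[C:2]([CH3:4])CCCC1>>N#CC/[CH:5]=[N:10]/[CH:9]=[C:6]1/CCCC[C:2]1=[CH2:4]`. H4-C4 breaks and H4-C5 forms: the hydrogen H4 passes from the methyl carbon C4 to C5, the carbon bearing the cyanomethyl group.

B: And the other reaction?

A: The ethyl member, `CC[C:5]#[N+:10][CH-:9][C:6]1=[C:2]([CH3:4])CCCC1`, differs in that one group alone. The group stands on C5, and C5 is an atom that gains a bond in this step.

B: The change sits directly on the receiving carbon, then. What does it do to the barrier? And how does H4 stand between C4 and C5 in each member?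

A: The barrier comes now. What follows is electronic energy at ωB97M-V/def2-TZVP on geometries from B3LYP-D3(BJ)/def2-SVP in the gas phase, with each barrier counted from the reactant at its lowest located minimum, wherever nothing else is named. Across the pair, the calculation finds that going from the ethyl member to the cyanomethyl member raises the barrier in electronic energy above the reactant at its lowest located minimum at ωB97M-V/def2-TZVP//B3LYP-D3(BJ)/def2-SVP in the gas phase by 2.8 kcal/mol, from 16.6 kcal/mol to 19.4 kcal/mol.

B: The group stands on C5. The bond to ask about next is H4-C5. How long is it at each transition state, how does it compare with H4-C4, and how far has each bond come?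

A: For how far a bond has come, bond orders are Wiberg bond orders in the IAO basis, at B3LYP-D3(BJ)/def2-SVP. Start with the ethyl member: H4-C4 at the transition state of the ethyl member, 1.32 Å, is shorter than H4-C5, 1.40 Å, and H4-C4 and H4-C5 are about equally far along at the transition state of the ethyl member. Now the cyanomethyl member: H4-C4 at the transition state of the cyanomethyl member, 1.31 Å, is shorter than H4-C5, 1.40 Å, and at the transition state of the cyanomethyl member, H4-C4 and H4-C5 are about equally far along.

B: And with the two members set side by side?

A: In the optimised structures, the two members are about the same in the H4-C5 distance, the H4-C4 distance, the share of its change in bond order that H4-C5 has made and the share of its change in bond order that H4-C4 has made, all at the transition state. As for the position on the path, the transition state is central in both members.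

B: Elsewhere, C4-C2 rises to a double bond, C6-C9 rises to a double bond, C5-N10 drops from a triple to a double bond and C2-C6 drops to a single bond, giving `C=C1CCCC/C1=C/N=C/CC#N` in the cyanomethyl member. Where does each step end in energy?

A: In the calculation, the reaction energy in electronic energy between the reactant and the product, each at its lowest located minimum at ωB97M-V/def2-TZVP//B3LYP-D3(BJ)/def2-SVP in the gas phase for the cyanomethyl member, -22.5 kcal/mol, is higher than that for the ethyl member, -25.3 kcal/mol.

B: And how high are the two barriers at the level of the geometries themselves?

A: There, the barrier in electronic energy above the reactant at its lowest located minimum at B3LYP-D3(BJ)/def2-SVP in the gas phase for the ethyl member, 13.9 kcal/mol, is lower than that for the cyanomethyl member, 15.8 kcal/mol.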